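The question is by which two paths `C=CC=C` can add to `C=C(Cl)C=O`, and what the calculation says about their transition states.

The answer starts from the groups on the reacting atoms. The labelled diene is `[CH2:7]=[CH:5][CH:2]=[CH2:3]`: C7 and C3 are its two methylene ends, C5 and C2 its two inner carbons, and none of these four atoms bears a substituent. The labelled dienophile is `O=C[C:4](Cl)=[CH2:6]`: its double bond is C6-C4, C6 is a methylene end with no substituent, and C4 carries two groups, the chlorine and the formyl group. The formyl group is the one carbonyl group in the pair, and it stands directly on a reacting atom.

The reaction as drawn is `[CH2:7]=[CH:5][CH:2]=[CH2:3].O=C[C:4](Cl)=[CH2:6]>>O=C[C@:4]1(Cl)[CH2:3][CH:2]=[CH:5][CH2:7][CH2:6]1`. C7-C6 is a new bond and C3-C4 is a new bond: C7 joins the methylene end of the dienophile, and C3 joins the carbon that bears the chlorine and the formyl group. C5-C2 rises to a double bond, while C7-C5, C2-C3 and C6-C4 each drop to a single bond. The product ring holds six carbons, C4, C3, C2, C5, C7 and C6 in turn, with both groups on C4.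

Both paths make the same bonds, and they differ by name. On the endo path the formyl group points towards the diene's two inner carbons; on the exo path it points away from them. The exo path ends at `O=C[C@:4]1(Cl)[CH2:3][CH:2]=[CH:5][CH2:7][CH2:6]1` and the endo path at `O=C[C@@:4]1(Cl)[CH2:3][CH:2]=[CH:5][CH2:7][CH2:6]1`, two drawings that are mirror images; the hand drawn is arbitrary, as each path gives both enantiomers.

From these structures the forecaster reasoned that the carbonyl carbon of the formyl group would overlap with the developing pi system at C2 and C5 on the endo path. The forecaster thought that the chlorine would gain nothing from such overlap on the exo path, and that it would suffer some lone-pair repulsion with the diene. The forecaster judged that the endo preference would rest almost entirely on that overlap. The forecaster expected that the endo path would have the lower barrier.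

The setting, unless another is named: electronic energy, ωB97M-V/def2-TZVP//B3LYP-D3(BJ)/def2-SVP, the gas phase, with a barrier measured from the separated molecules. The blind forecast that the endo path would have the lower barrier does not hold: the barrier in electronic energy above the separated molecules at ωB97M-V/def2-TZVP//B3LYP-D3(BJ)/def2-SVP in the gas phase on the endo path, 15.6 kcal/mol, and that on the exo path, 16.6 kcal/mol, are about the same.

The next question is how the two transition states are built. By bond order is meant the Wiberg bond order in the IAO basis, at B3LYP-D3(BJ)/def2-SVP. The bonds to measure at each saddle point are C7-C6, reaching the methylene end, and C3-C4, reaching the carbon with the two groups.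

Start with the endo path, where C3-C4 at the endo transition state, 2.66 Å, is longer than C7-C6, 2.02 Å. On the progress of these two new bonds, at the endo transition state, C7-C6 is further along than C3-C4.

Now the exo path, where C7-C6 at the exo transition state, 2.02 Å, is shorter than C3-C4, 2.64 Å. On progress again, C7-C6 is further along than C3-C4 at the exo transition state.

Placing each saddle point along its own path, the transition state is early in both paths. Side by side, the two paths are about the same in the C7-C6 distance, the C3-C4 distance, the mean share of their change in bond order that the two forming bonds have made and the synchronicity, all at the transition state.

Now the gap between the two barriers: the barrier in electronic energy above the separated molecules at ωB97M-V/def2-TZVP//B3LYP-D3(BJ)/def2-SVP in the gas phase of the exo path and that of the endo path lie 1.0 kcal/mol apart, which counts as about the same. The endo path and the exo path lie too close to name a winner.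

The products close each path, and the reaction energy in electronic energy between the separate, relaxed molecules of the two sides at ωB97M-V/def2-TZVP//B3LYP-D3(BJ)/def2-SVP in the gas phase on the endo path, -48.7 kcal/mol, and that on the exo path, -48.7 kcal/mol, are about the same. Another pair of barriers stands beside these: the barrier in electronic energy above the separated molecules at B3LYP-D3(BJ)/def2-SVP in the gas phase on the endo path, 8.1 kcal/mol, is lower than that on the exo path, 9.2 kcal/mol.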